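Student: For `[F:4][C:7][F:1].CC[C:3]#[C:6]COC>>CC[C:3]1=[C:6](COC)[C@@:7]1([F:4])[F:1]`, what does the transition state look like, and how high is the barrier?

Tutor: On seeing these structures, the forecaster thought of a carbene tamed by its two fluorines, whose lone pairs would donate into the empty orbital on C7. It reasoned that this donation would make C7 a weak and sluggish electrophile.

Let us read the drawing together before going further. As drawn, from left to right, this step is an addition of a singlet carbene to an alkyne (a cyclopropene forms). Partner A is `[F:4][C:7][F:1]`, which bears F1, F4 and C7, and partner B is `CC[C:3]#[C:6]COC`, which bears C3 and C6. C3 carries an ethyl group and C6 carries a methoxymethyl group. Two bonds form, C7-C3 and C7-C6, and C3-C6 is drawn triple on the left and double on the right. The product holds a three-membered ring.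

Now back to the forecaster's line of thought. The forecaster judged that the alkyne would be a modest nucleophile. It reasoned that the alkyl group on C3 would act as an ordinary donor. It thought that the methoxymethyl group on C6 would withdraw electrons mildly through its oxygen. The forecaster argued that the tight pi system of the alkyne would make it a poor partner for the carbene. It concluded that this pairing should mean a raised barrier.

The forecaster pictured both new bonds forming in one concerted event, though unevenly. It expected bond formation to run ahead toward the carbon best able to support partial positive charge, but this has the usual rule backwards: with an electrophilic carbene, the bond to that carbon tends to lag. It reasoned that this carbon should be C3, so on its mistaken premise it expected C7-C3 to be shorter than C7-C6 at the transition state. The forecaster reasoned that a stabilised carbene and a reaction releasing less energy would move the transition state toward the product side. It concluded that the transition state would be central.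

Now we turn to the calculation. The path has a single stage. We have one saddle point to inspect, and we begin with the geometry of its two new bonds.

The optimised structure has C7-C3 measuring 1.97 Å at the transition state. The forecast of 2.20 Å for C7-C3 came out 0.23 Å too long. For the other new bond, the saddle point has C7-C6 measuring 2.50 Å. The forecast of 2.40 Å for C7-C6 came out 0.10 Å too short, which counts as a hit. Set side by side, C7-C6 at the transition state, 2.50 Å, is longer than C7-C3, 1.97 Å. For scale, the product side has C7-C3 measuring 1.45 Å at the product end of the path and C7-C6 measuring 1.45 Å.

Next, how much bonding has developed at the saddle point? Here one convention matters: charges are IAO charges and bond orders are Wiberg bond orders in the IAO basis, at B3LYP-D3(BJ)/def2-SVP. The saddle point has a C7-C3 bond order of 0.41 at the transition state and a C7-C6 bond order of 0.31. C7-C3 has made 38% of its change in bond order, and C7-C6 has made 29% of its change in bond order. The two forming bonds have made 33% of their change in bond order on average. The two forming bonds come with a synchronicity of 0.85 at the transition state. Between the alkyne carbons we find a C3-C6 bond order of 2.39 at the transition state. On the carbene carbon we find an F4-C7 bond order of 1.03 and a C7-F1 bond order of 1.03.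

Where does all this place the saddle point along the path? The blind forecast that the transition state would be central does not hold: this is an early transition state.

That settles the look of the structure, and energies come next. What follows is electronic energy at ωB97M-V/def2-TZVP on geometries from B3LYP-D3(BJ)/def2-SVP in the gas phase wherever nothing else is named, with each barrier counted from the separated molecules.

Begin with the frontier orbitals of the two partners. Partner B has the HOMO of partner B at -6.9 eV at B3LYP-D3(BJ)/def2-SVP, and partner A has the LUMO of partner A at -2.4 eV at B3LYP-D3(BJ)/def2-SVP. The reverse pairing uses the HOMO of partner A at -8.2 eV at B3LYP-D3(BJ)/def2-SVP and the LUMO of partner B at 0.8 eV at B3LYP-D3(BJ)/def2-SVP. The gap from the HOMO of partner B to the LUMO of partner A at B3LYP-D3(BJ)/def2-SVP, 4.6 eV, is smaller than the gap from the HOMO of partner A to the LUMO of partner B at B3LYP-D3(BJ)/def2-SVP, 9.0 eV.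

Now consider what the encounter costs at the saddle point. The electronic distortion energy of partner B at B3LYP-D3(BJ)/def2-SVP in the gas phase, 6.7 kcal/mol, is larger than that of partner A, 1.2 kcal/mol. Set against that stands an electronic interaction energy of -8.2 kcal/mol between the two distorted partners at the transition state at B3LYP-D3(BJ)/def2-SVP in the gas phase.

Across the whole step comes a reaction energy in electronic energy between the separate, relaxed molecules of the two sides at ωB97M-V/def2-TZVP//B3LYP-D3(BJ)/def2-SVP in the gas phase that comes to -52.3 kcal/mol.

Finally, your question about the height. The barrier in electronic energy above the separated molecules in the gas phase, always with the saddle point and the minima on both sides as optimised at B3LYP-D3(BJ)/def2-SVP, comes to 3.5 kcal/mol at M06-2X/6-311+G(d,p), 5.2 kcal/mol at M06-2X/def2-TZVP and 7.0 kcal/mol at ωB97M-V/def2-TZVP. The blind forecast of 15.0 kcal/mol for the barrier in electronic energy above the separated molecules at ωB97M-V/def2-TZVP//B3LYP-D3(BJ)/def2-SVP in the gas phase came out 8.0 kcal/mol too high.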